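`C[C:7](C)=[C:2]=O.CC(=O)[C:8]#[CH:4]`

Two bonds to make, C7-C4 and C2-C8, and two to take down in order, C7-C2 and C8-C4, all in `C[C:7](C)=[C:2]=O.CC(=O)[C:8]#[CH:4]>>CC(=O)[C:8]1=[CH:4][C:7](C)(C)[C:2]1=O`. As drawn, from left to right, this step is a [2+2] cycloaddition of a ketene with an alkyne to a cyclobutenone.

Now the two molecules, one at a time. The ketene is `C[C:7](C)=[C:2]=O`. Its chain of double bonds runs from C7 through C2 to oxygen. C7 carries two methyl groups and its double bond to C2, with no hydrogen. C2 carries two double bonds, one to C7 and one to oxygen, and nothing else.

The alkyne is `CC(=O)[C:8]#[CH:4]`, a methyl ketone built on a terminal triple bond. C8 is the inner alkyne carbon and carries the acetyl group. C4 is the terminal carbon and carries the one hydrogen of the triple bond. The acetyl group keeps its carbonyl and its methyl group throughout; no bond inside it is on the list of changes.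

Note the pairing as drawn: C7, the carbon with the two methyl groups, bonds to C4, the carbon with the hydrogen. C2, the ketene's carbonyl carbon, bonds to C8, the carbon with the acetyl group. Meanwhile C7-C2 drops to a single bond and C8-C4 drops to a double bond.

New in the product `CC(=O)[C:8]1=[CH:4][C:7](C)(C)[C:2]1=O` is a four-membered carbon ring. It holds a ring ketone at C2, a carbon with two methyl groups at C7, and a ring double bond between C8 and C4. The acetyl group and the ring ketone now share C8 as their neighbour.

Geometries from B3LYP-D3(BJ)/def2-SVP; on them electronic energies in the gas phase, barriers from the separated molecules. At B3LYP/def2-SVP this step's barrier is 27.1 kcal/mol, at B3LYP-D3(BJ)/def2-SVP 20.4 kcal/mol: a move by -6.7 kcal/mol. In its class, 51 steps computed alike, the same change comes to -6.5 kcal/mol in the median and to between -8.1 kcal/mol and -4.7 kcal/mol in eight of ten: this step lies inside that span. Add the class's median to a barrier at B3LYP/def2-SVP: in eight of ten or more of these steps the sum lay within 1.8 kcal/mol of the barrier at B3LYP-D3(BJ)/def2-SVP; on a next step of the class allow for as much. On this step itself 27.1 kcal/mol with the median added gives 20.6 kcal/mol, 0.2 kcal/mol from the 20.4 kcal/mol at B3LYP-D3(BJ)/def2-SVP: within that allowance; taken as it is, the barrier at B3LYP/def2-SVP misses that at B3LYP-D3(BJ)/def2-SVP by 6.7 kcal/mol; this step is one of the 51 steps counted.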